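`c1coc([C:6](=[O:2])[SiH3:3])n1>>c1coc([C:6][O:2][SiH3:3])n1`

`COC(=O)C[C:6](=[O:2])[SiH3:3]>>COC(=O)C[C:6][O:2][SiH3:3]`

The two reactions shown share their class: either one, taken from left to right as drawn, is a 1,2-shift of silicon from carbon to oxygen in an acylsilane.

The single change between the two left-hand structures is the group on C6: an oxazol-2-yl ring in the oxazol-2-yl member, a (methoxycarbonyl)methyl chain in the (methoxycarbonyl)methyl member. On the left of each reaction stands an acylsilane: C6 carries that group, is double-bonded to O2 and is bonded to Si3. On the right stands an isomer in which C6 is bonded just to that group and to O2, and O2 links C6 to Si3. The bond changes are the same in both members: the Si3-O2 bond forms, the Si3-C6 bond breaks, and C6-O2 drops to a single bond. The varied group stands directly on C6, an atom whose bonds change, on both sides of each reaction. The oxazol-2-yl ring is attached through its carbon between nitrogen and oxygen; in the other member, a methylene links C6 to the ester group.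

Either member's reaction energy is a difference between the reactant and the product, each at its lowest located minimum: right-hand side less left-hand side; neither kind of energy has structures of its own: structures and harmonic frequencies are those of B3LYP-D3(BJ)/def2-SVP; reaction energies are ranked with their signs, the more negative being the lower, and not ranked at 1.0 kcal/mol or less apart; the reaction energies compared come from the single level B3LYP-D3(BJ)/def2-SVP, for the gas phase; the conditions behind a free energy are an ideal gas at 1 atm for each molecule, and 298.15 K.

In electronic energy, 34.6 kcal/mol is computed as the reaction energy of the oxazol-2-yl member, 35.9 kcal/mol as that of the (methoxycarbonyl)methyl member: the oxazol-2-yl member is lower in reaction energy by 1.3 kcal/mol.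

For the reaction energy in free energy the calculation returns 34.0 kcal/mol for the oxazol-2-yl member and 34.8 kcal/mol for the (methoxycarbonyl)methyl member; neither is named as the lower, since 0.8 kcal/mol is too close to call.

Run the (methoxycarbonyl)methyl member's reaction forwards and the oxazol-2-yl member's backwards, on paper: the energy of that exchange is the (methoxycarbonyl)methyl member's reaction energy less the oxazol-2-yl member's.

Between electronic energy and free energy the shifts in reaction energy are -0.6 kcal/mol for the oxazol-2-yl member, -1.1 kcal/mol for the (methoxycarbonyl)methyl member: the difference goes from +1.3 kcal/mol to +0.8 kcal/mol, a change of 0.5 kcal/mol.

From 80 reactions of this class 98 pairs were formed and counted: the median sizes are 0.8 kcal/mol for the shift of a reaction energy and 0.4 kcal/mol for the change of a difference; in eight pairs out of ten the change stays at 0.6 kcal/mol or less; 47 pairs can be ranked in electronic energy, and in free energy the ranking is unchanged in 41, reversed in none and lost, as too close, in 6; that count includes this pair.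

For one more pair from the class, take the difference as it stands in electronic energy and use that value in free energy: eight pairs out of ten stay within 0.6 kcal/mol; in 41 of the 47 ranked pairs the lower member stays the same; for a single reaction energy the median shift is 0.8 kcal/mol, two times the difference's 0.4 kcal/mol or more; the counts compare one setting with the other and give no verdict on the harmonic treatment.

For this pair the rule is off by 0.5 kcal/mol, a miss within the 0.6 kcal/mol that covers eight pairs in ten; the ranking that can be given in electronic energy, with the oxazol-2-yl member lower, is too close to call in free energy.

How often such an estimate holds was counted on some computed cases of the class; for further cases it may hold less often.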